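`C[C:9]1=[C:7](c2ccc(C(F)(F)F)cc2)[CH2:3]S[CH2:6]1`

Look at what sits around the reacting atoms. C3 and C6 are methylene carbons, and both are bonded to the ring's sulfur atom. H3 sits on C3, and H6 sits on C6. Next to C3 stands C7, which carries the aryl ring with its trifluoromethyl group. Next to C6 stands C9, which carries the methyl group. C7 and C9 share the double bond of a five-membered ring.

Here is the step as drawn: `C[C:9]1=[C:7](c2ccc(C(F)(F)F)cc2)[CH2:3]S[CH2:6]1>>C[c:9]1[c:7](-c2ccc(C(F)(F)F)cc2)[cH:3]s[cH:6]1.[H][H]`.

As drawn, from left to right, this step is a loss of dihydrogen from a five-membered ring (a 1,4-elimination across the ring).

Which bonds must change? H3-C3 breaks, C6-H6 breaks, and H3-H6 forms, all in the same step.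

What would you expect from the structures alone? The forecaster reasoned that no intermediate could be drawn. It mistakenly held that a single departing hydrogen would leave a radical or an ion pair with nothing to stabilize it, though the adjacent double bond and sulfur would in fact stabilize a radical or ion on the ring. On the forecaster's premise, the path should run in one stage. The forecaster argued that the barrier would be set by the cost of stretching H3-C3 and C6-H6 before H3-H6 and the new ring repay it. It reasoned that C6-H6 would change before H3-H6, because the hydrogens should first be pulled off their carbons and toward each other. The forecaster concluded that the transition state would be central, close neither to the reactant nor to the product.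

Now you can follow the path. Unless something else is named, an energy here is an electronic energy at B3LYP-D3(BJ)/def2-SVP in the gas phase and a barrier is counted from the minimum at the reactant end of the path. Bond orders are Wiberg bond orders in the IAO basis.

Keep your eye on H3 and H6, and on the carbons that hold them. 7% of the way along the stretch of the path in which the bonds change, the electronic energy at B3LYP-D3(BJ)/def2-SVP in the gas phase lies 34.2 kcal/mol above the minimum at the reactant end of the path; H3-H6 measures 1.51 Å (bond order 0.06), H3-C3 measures 1.23 Å (0.85), C6-H6 measures 1.24 Å (0.84).

Where does the transition state lie? The transition state comes at 36% of the stretch of the path in which the bonds change.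

Turn to H3 and H6 there: 36% of the way along the stretch of the path in which the bonds change, the electronic energy at B3LYP-D3(BJ)/def2-SVP in the gas phase lies 59.3 kcal/mol above the minimum at the reactant end of the path; H3-H6 measures 1.03 Å (bond order 0.44), H3-C3 measures 1.53 Å (0.45), C6-H6 measures 1.55 Å (0.44).

As for the saddle point's place on the way, the blind forecast that the transition state would be central holds: the three forming and breaking bonds have made 50% of their change in bond order at the transition state, on average: by that measure (under 40% early, over 60% late) it is central; where it lies on the way, in per cent of the stretch, is another measure.

Do C6-H6 and H3-C3 move as a pair? Along the path C6-H6 and H3-C3 change together.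

The blind forecast that C6-H6 would change before H3-H6 along the path has the numbers leaning in its favor: the bond orders put C6-H6 ahead, though not by enough on every measure for a firm call.

How high is the climb? With the energies recomputed on the same geometries, it comes out as a 62.7 kcal/mol barrier above the minimum at the reactant end of the path, in electronic energy at ωB97M-V/def2-TZVP//B3LYP-D3(BJ)/def2-SVP in the gas phase. Beside it stands a 59.3 kcal/mol barrier above the minimum at the reactant end of the path, in electronic energy at B3LYP-D3(BJ)/def2-SVP in the gas phase. The blind forecast of 50.0 kcal/mol for the barrier in electronic energy above the minimum at the reactant end of the path at B3LYP-D3(BJ)/def2-SVP in the gas phase turned out 9.3 kcal/mol too low.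

From the point at 36% of the stretch of the path in which the bonds change, the energy has 44.6 kcal/mol yet to fall to the minimum at the product end of the path. The calculation gives a reaction energy of 14.7 kcal/mol between the minima at the two ends of the path, in electronic energy at B3LYP-D3(BJ)/def2-SVP in the gas phase.

How many stages does the path have? The blind forecast that the path would run in one stage holds: the path has a single stage.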